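Let us begin with what sits at the reacting atoms in this drawing: `COC(OC)/[C:6](=[CH:1]/[CH-:8][N+:4]#[C:3]C)[CH3:10]>>COC(OC)[C:6](/[CH:1]=[CH:8]\[N:4]=[CH:3]\C)=[CH2:10]`. The step drawn here, read from left to right, is a [1,6] shift of hydrogen from a methyl group, cis to the dipole on the far carbon of the vinyl group, to the nitrile carbon of a C-vinyl nitrile ylide, giving a 2-azatriene. Which groups do you find there? C10 is the methyl carbon on C6, and C6 also bears a carbon with two methoxy groups. C6 is double-bonded to C1, which carries one hydrogen, and C1 is joined to C8, which carries one hydrogen and the negative formal charge. C8 is bonded to N4, which carries the positive formal charge and is triple-bonded to C3. And C3? Besides N4, it bears a methyl group of its own. Which bonds change? H10 is the hydrogen that changes carbon: H10-C10 breaks and H10-C3 forms. Along the chain from C10 to C8, C10-C6 rises to a double bond, C6-C1 drops to a single bond and C1-C8 rises to a double bond. What do you get? A neutral open chain in which C10 is a methylene end and C3 bears the former H10, its methyl group and a double bond to N4. Harmonic frequencies, geometries and energies all come from B3LYP-D3(BJ)/def2-SVP, gas phase; both barriers are heights above the reactant at its lowest located minimum; throughout this class one molecule passes through the saddle point. At absolute zero the vibrations still hold energy, the zero-point energy; its change up to the saddle point corrects the electronic barrier. This step's barrier is 12.5 kcal/mol in electronic energy and 10.5 kcal/mol with zero-point energy: a correction of -2.0 kcal/mol. The median of the corrections over 166 counted steps of this class is -2.2 kcal/mol; between -2.5 kcal/mol and -2.0 kcal/mol lie four of five; the step told here lies at the upper end of that range. Expect a further step's barrier with zero-point energy to be its electronic barrier less 2.2 kcal/mol, with a margin of 0.3 kcal/mol, as in at least four of five counted steps of the class. Here: 10.3 kcal/mol with the median correction, 10.5 kcal/mol by the calculation: 0.2 kcal/mol apart, inside the margin.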